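Notes to self on one saddle point and the many numbers it can carry. The step as drawn: `COC(=O)[C:7]#[N+:9][N-:1]C.COC(=O)OC[C:5]#[CH:4]>>COC(=O)OC[c:5]1[c:7](C(=O)OC)[n:9][n:1](C)[cH:4]1`. On the first partner, C7 carries the ester group, N1 carries a methyl group, and N9 stands between them. On the second partner, C5 carries the methylene that leads to the carbonate group, and C4 carries one hydrogen. C7-C5 and N1-C4 are the two new bonds, so a ring of five atoms closes.

The step drawn here, read from left to right, is a 1,3-dipolar cycloaddition of a nitrile imine to an alkyne.

First, what the structures alone might suggest. The forecaster reasoned that the ester group on C7 would lower the frontier orbitals of the dipole. It reasoned that joining C7 to the substituted C5 would place the ester group and the carbonate-bearing methylene on neighbouring ring atoms. The forecaster expected that pairing to push the barrier up somewhat. It judged that a highly reactive dipole should keep the climb limited. The forecaster expected a strongly downhill reaction energy. It reasoned that two pi bonds would be traded for two sigma bonds. It argued that a high-energy dipole would be consumed and that the product ring should gain extra stabilization.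

Now the convention for everything below: energies are given in electronic energy at ωB97M-V/def2-TZVP//B3LYP-D3(BJ)/def2-SVP in the gas phase, unless something else is named, and a barrier is counted from the separated molecules.

Start from the bare number. The calculation puts the saddle point at a barrier in electronic energy above the separated molecules at ωB97M-V/def2-TZVP//B3LYP-D3(BJ)/def2-SVP in the gas phase that comes to 6.1 kcal/mol. The blind forecast of 14.0 kcal/mol for the barrier in electronic energy above the separated molecules at ωB97M-V/def2-TZVP//B3LYP-D3(BJ)/def2-SVP in the gas phase was 7.9 kcal/mol too high.

Then walk through the kinds of energy, one at a time, keeping the same saddle point in view. Zero-point energy is the next kind, and here stands a barrier in electronic energy with zero-point energy above the separated molecules at ωB97M-V/def2-TZVP//B3LYP-D3(BJ)/def2-SVP in the gas phase that comes to 6.7 kcal/mol. Enthalpy comes after it, with a barrier in enthalpy above the separated molecules at ωB97M-V/def2-TZVP//B3LYP-D3(BJ)/def2-SVP in the gas phase that comes to 6.4 kcal/mol. The next entry is a barrier in free energy (harmonic, 1 atm) above the separated molecules at ωB97M-V/def2-TZVP//B3LYP-D3(BJ)/def2-SVP in the gas phase that comes to 19.3 kcal/mol. Changing the treatment of the low modes leads to a barrier in free energy (low modes after Grimme, 1 atm) above the separated molecules at ωB97M-V/def2-TZVP//B3LYP-D3(BJ)/def2-SVP in the gas phase that comes to 20.3 kcal/mol.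

A standard state fixes the concentration to which a free energy refers, and for dissolved molecules the convention is a molar one. Under that convention the harmonic treatment comes to a barrier in free energy (harmonic, 1 M) above the separated molecules at ωB97M-V/def2-TZVP//B3LYP-D3(BJ)/def2-SVP in the gas phase that comes to 17.4 kcal/mol. The Grimme treatment has a barrier in free energy (low modes after Grimme, 1 M) above the separated molecules at ωB97M-V/def2-TZVP//B3LYP-D3(BJ)/def2-SVP in the gas phase that comes to 18.4 kcal/mol.

Next question: where does the count begin? The second starting point brings a barrier in electronic energy above the complex of the two partners at ωB97M-V/def2-TZVP//B3LYP-D3(BJ)/def2-SVP in the gas phase that comes to 10.7 kcal/mol. Beside it stands a barrier in free energy (low modes after Grimme, 1 atm) above the complex of the two partners at ωB97M-V/def2-TZVP//B3LYP-D3(BJ)/def2-SVP in the gas phase that comes to 12.6 kcal/mol. As for the gap between the two zeros, counted from the complex of the two partners the barrier in electronic energy at B3LYP-D3(BJ)/def2-SVP in the gas phase is 6.9 kcal/mol higher than counted from the separated molecules. The depth of the complex is no sharp number here: in a double-zeta basis close partners borrow each other's basis functions, and that lowers both the complex and the transition state by a few kcal/mol against the separated molecules.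

Last, where the step leads. The path closes with a -114.0 kcal/mol reaction energy in electronic energy between the minima at the two ends of the path at ωB97M-V/def2-TZVP//B3LYP-D3(BJ)/def2-SVP in the gas phase. A second figure is a -110.3 kcal/mol reaction energy in electronic energy between the minima at the two ends of the path at B3LYP-D3(BJ)/def2-SVP in the gas phase. The two sides give a -119.6 kcal/mol reaction energy in electronic energy between the separate, relaxed molecules of the two sides at ωB97M-V/def2-TZVP//B3LYP-D3(BJ)/def2-SVP in the gas phase. The blind forecast of -66.0 kcal/mol for the reaction energy in electronic energy between the separate, relaxed molecules of the two sides at ωB97M-V/def2-TZVP//B3LYP-D3(BJ)/def2-SVP in the gas phase was 53.6 kcal/mol too high.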